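Let us put the step on the board: `[C@H](CC)(CCCC#C)O[C@@H]1CC(=C[C@@H:4]([C@H:8]1NC(C)=O)[O:5][C:9](C)=[O:1])C(=O)O>>O=C(C1C[C@@H](O[C@@H](CC)CCCC#C)[C:8](=[CH:4]C=1)NC(C)=O)O.[OH:1][C:9](=[O:5])C`. We read the left side. C4 carries the acetate oxygen O5, and O5 is bonded to the acetyl carbon C9, whose carbonyl oxygen is O1. Next to C4 stands C8, which bears the hydrogen H8 and the nitrogen of an acetamide group. On its other side, C4 is bonded to a carbon of the ring alkene, and that alkene carries the carboxylic acid group. The carbon on the far side of C8 bears an ether oxygen, whose side chain has a terminal alkyne. The carbon ring has six members.

This is a loss of acetic acid from an acetate.

Now the bookkeeping. Two bonds break, C4-O5 and C8-H8, and one forms, O1-H8. The drawing gives H8 to O1, the carbonyl oxygen of the acetate, and O5 leaves C4. Within the acetate unit, C9-O1 becomes a single bond and O5-C9 rises to a double bond. In the ring, C4-C8 rises to a double bond, and the ring of the product holds two carbon-carbon double bonds.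

What, then, do the three bonds look like at the saddle point? We set the pictures side by side. In the reactant, the optimised structure has C4-O5 of length 1.44 Å in the path's first minimum and C8-H8 at 1.09 Å at the reactant end of the path. The saddle point shows O1-H8 at 1.33 Å and C4-O5 at 2.08 Å and C8-H8 at 1.30 Å. The acetic acid product has O1-H8 at 0.98 Å at the product end.

How far has each bond changed at the transition state, and what is happening inside the acetate unit and the ring there? Here bond orders are Wiberg's, from GFN2-xTB. The two bonds that break appear as C4-O5 with a bond order of 0.24 at the saddle and C8-H8 with a bond order of 0.46. The bond that forms appears as O1-H8 with a bond order of 0.35. Within the acetate unit we find C9-O1 with a bond order of 1.40 and O5-C9 with a bond order of 1.50. The ring has C4-C8 with a bond order of 1.31.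

How high is this saddle point, and where does the step stand on the right side of the arrow?

The energies and coordinates were obtained with a neural network potential, OrbMol v2. The potential stands in for ωB97M-V/def2-TZVPD. Every electronic energy holds a correction from a small network trained on related steps at the potential's target DFT level.

Now the energies: barriers start from the path's first minimum, as gas-phase electronic energy. For the climb, the calculation gives a barrier of 46.8 kcal/mol. For the balance of the step, we have a 3.3 kcal/mol reaction energy between the minima at either end, with the products together as one complex. The barrier comes from one initial conformer. The electronic energies contain no zero-point energy, and a hydrogen moves in this step.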